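`BrC1(Br)C[C:3](=[S:9])C1.Clc1ccc([C:2](=[O:5])[O:10][OH:4])cc1`

What is the barrier of the step below, and how far does that number differ from level to level on a single set of geometries?

The sulfur S9 of `BrC1(Br)C[C:3](=[S:9])C1` is double-bonded to C3, a member of a four-membered ring. C3 is bonded to two methylene groups, and the fourth ring atom carries two bromine atoms. In `Clc1ccc([C:2](=[O:5])[O:10][OH:4])cc1`, O4 carries H4 and is joined to O10, and O10 stands on the carbonyl carbon C2, whose other oxygen is O5. C2 sits on a benzene ring with a chlorine atom in the para position. The whole step is `BrC1(Br)C[C:3](=[S:9])C1.Clc1ccc([C:2](=[O:5])[O:10][OH:4])cc1>>BrC1(Br)C[C:3](=[S:9]=[O:4])C1.Clc1ccc([C:2]([OH:5])=[O:10])cc1`.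

Two bonds form and two break in this drawing. S9-O4 forms and O4-O10 breaks, while H4 passes from O4 to O5, so O4-H4 breaks and H4-O5 forms. O10-C2 rises to a double bond, and C2-O5 drops to a single bond. The step drawn here, read from left to right, is an oxidation of a thiocarbonyl compound at sulfur to a sulfine (a thiocarbonyl oxide) by a peracid.

How high is the saddle point of this change, and what becomes of that number on other levels? The saddle point and the minima on both sides were optimised at B3LYP-D3(BJ)/def2-SVP, and every other level is a single point on those geometries. Here the level is B3LYP-D3(BJ)/def2-SVP in the gas phase, energies are told in electronic energy and a barrier is measured from the separated molecules, save where something else is named. The geometry's own level comes first, and the calculation gives a barrier of 6.8 kcal/mol at B3LYP-D3(BJ)/def2-SVP in the gas phase, in electronic energy, above the separated molecules. The whole step carries a reaction energy of -34.8 kcal/mol at B3LYP-D3(BJ)/def2-SVP in the gas phase, in electronic energy, between the separate, relaxed molecules of the two sides.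

The first single point keeps the basis set of the geometry's level. This path has a barrier of 10.1 kcal/mol at B3LYP/def2-SVP//B3LYP-D3(BJ)/def2-SVP in the gas phase, in electronic energy, above the separated molecules, and the step as a whole has a reaction energy of -34.4 kcal/mol at B3LYP/def2-SVP//B3LYP-D3(BJ)/def2-SVP in the gas phase, in electronic energy, between the separate, relaxed molecules of the two sides. Set against B3LYP-D3(BJ)/def2-SVP, B3LYP/def2-SVP//B3LYP-D3(BJ)/def2-SVP raises the barrier, counted from the separated molecules, by 3.3 kcal/mol; both barriers are in electronic energy in the gas phase.

A change of basis set comes next. The same saddle point now stands at a barrier of 10.7 kcal/mol at B3LYP/6-31G(d)//B3LYP-D3(BJ)/def2-SVP in the gas phase, in electronic energy, above the separated molecules, and the two sides are separated by a reaction energy of -33.2 kcal/mol at B3LYP/6-31G(d)//B3LYP-D3(BJ)/def2-SVP in the gas phase, in electronic energy, between the separate, relaxed molecules of the two sides. Set against B3LYP-D3(BJ)/def2-SVP, B3LYP/6-31G(d)//B3LYP-D3(BJ)/def2-SVP raises the barrier, counted from the separated molecules, by 3.9 kcal/mol; both barriers are in electronic energy in the gas phase.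

Two levels remain, and they share a basis set. One of them yields a barrier of 20.5 kcal/mol at M06-2X/def2-TZVP//B3LYP-D3(BJ)/def2-SVP in the gas phase, in electronic energy, above the separated molecules, along with a reaction energy of -46.9 kcal/mol at M06-2X/def2-TZVP//B3LYP-D3(BJ)/def2-SVP in the gas phase, in electronic energy, between the separate, relaxed molecules of the two sides. Set against B3LYP-D3(BJ)/def2-SVP, M06-2X/def2-TZVP//B3LYP-D3(BJ)/def2-SVP raises the barrier, counted from the separated molecules, by 13.7 kcal/mol; both barriers are in electronic energy in the gas phase. The other yields a barrier of 17.0 kcal/mol at ωB97X-D/def2-TZVP//B3LYP-D3(BJ)/def2-SVP in the gas phase, in electronic energy, above the separated molecules, along with a reaction energy of -48.6 kcal/mol at ωB97X-D/def2-TZVP//B3LYP-D3(BJ)/def2-SVP in the gas phase, in electronic energy, between the separate, relaxed molecules of the two sides. Set against B3LYP-D3(BJ)/def2-SVP, ωB97X-D/def2-TZVP//B3LYP-D3(BJ)/def2-SVP raises the barrier, counted from the separated molecules, by 10.2 kcal/mol; both barriers are in electronic energy in the gas phase.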